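Start with what the forecaster could see, and what it could not. It had the two drawings, `[CH3:5][n:1]1ccc[c:6]1[OH:7]` on the left and `C=[N+]1C=CC=C1[O-]` with `[H][H]` on the right, the list of bonds that change, and the level and medium. It had none of the numbers that you are about to meet.

What do the drawings tell you? A five-membered ring carries a methyl group on N1 and a hydroxyl group on the neighbouring carbon C6. The labelled reaction is `c1c[c:6]([OH:7])[n:1]([CH3:5])c1>>C1=C[N+:1](=[CH2:5])[C:6]([O-:7])=C1.[H][H]`. O7-H7 breaks, C5-H5 breaks, and H5-H7 forms, so dihydrogen leaves. Count the atoms involved: H5, C5, N1, C6, O7 and H7 make a ring of six atoms at the transition state. In the product drawing N1 bears a formal positive charge and O7 a formal negative one.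

How did the forecaster go on from there? The forecaster reasoned that a product with separated charges would lie high above the starting ring. It expected the transition state to be late for that reason. The forecaster judged the methyl hydrogens to be ordinary and poor at leaving. It reasoned that both bonds to hydrogen would have to be far along in breaking before the new bond between the hydrogens could give energy back. The forecaster argued that the developing charges could find little support in the gas phase, and that this would add to the barrier. It therefore expected a very high barrier. For the geometry it expected C5-H5 to be clearly stretched, and it expected H5-H7 to be already close to its length in free dihydrogen.

Now to the calculation, geometry before energy. What do the bonds look like at the start? The calculation gives a C5-H5 distance of 1.10 Å at the reactant end of the path and an O7-H7 distance of 0.97 Å. At the saddle point it gives lengths of 0.90 Å for H5-H7 and 1.48 Å for O7-H7 and 1.73 Å for C5-H5 at the transition state. For reference, the released molecule shows an H5-H7 distance of 0.76 Å at the product end of the path.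

How far have the bonds changed? A convention is needed here: bond orders are Wiberg bond orders in the IAO basis and charges are IAO charges, at B3LYP-D3(BJ)/def2-SVP. By that count, H5-H7 stands at 61% of its change in bond order at the transition state. For the two bonds that break, the bond order of O7-H7 at the transition state, 0.27, and that of C5-H5, 0.28, are about the same. As an overall figure, on average the three forming and breaking bonds stand at 67% of their change in bond order at the transition state. The calculation also finds that the path has a single stage, with a synchronicity of 0.96 at the transition state.

Where does the charge go on the two hydrogens? H7 starts with 0.37 e on H7 at the reactant end of the path, and H5 with 0.13 e on H5. At the saddle point the calculation gives 0.13 e on H7 at the transition state and -0.06 e on H5.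

How high is the climb? Again a convention comes before the number: barriers are counted from the minimum at the reactant end of the path; unless something else is named they are given in electronic energy, in the gas phase, at ωB97M-V/def2-TZVP//B3LYP-D3(BJ)/def2-SVP. The calculation gives a reaction energy of 54.5 kcal/mol in electronic energy between the minima at the two ends of the path at ωB97M-V/def2-TZVP//B3LYP-D3(BJ)/def2-SVP in the gas phase. As for the barrier and its dependence on the method, on this one geometry the barrier in electronic energy above the minimum at the reactant end of the path in the gas phase comes to 68.3 kcal/mol at B3LYP-D3(BJ)/def2-SVP, 78.5 kcal/mol at M06-2X/def2-TZVP and 77.7 kcal/mol at ωB97M-V/def2-TZVP.

You can now go through the guesses one at a time. On the height of the climb, the blind forecast of 78.0 kcal/mol for the barrier in electronic energy above the minimum at the reactant end of the path at ωB97M-V/def2-TZVP//B3LYP-D3(BJ)/def2-SVP in the gas phase came out 0.3 kcal/mol too high, which counts as a hit. On the place of the saddle point along the path, the blind forecast that the transition state would be late holds: the saddle point is late. On the new bond between the two hydrogens, the blind forecast of 0.94 Å for H5-H7 at the transition state came out 0.04 Å too long, which counts as a hit. On the methyl bond to hydrogen, the forecast of 1.48 Å for C5-H5 came out 0.25 Å too short.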